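Read the groups around the reacting atoms in `[BH3-:6][NH3+:3].C[C:9](C1CCC1)=[O:5]>>[BH2:6][NH2:3].C[C@H:9](C1CCC1)[OH:5]`. On the ketone `C[C:9](=[O:5])C1CCC1`, the carbonyl carbon C9 carries a methyl group and a cyclobutyl ring, and O5 is joined to C9 alone, by a double bond. The step drawn here, read from left to right, is a transfer of two hydrogens from an amine borane to a carbonyl group. The amine borane is `[BH3-:6][NH3+:3]`, a boron and a nitrogen joined by one bond, with B6 drawn with a formal minus charge and N3 with a formal plus charge. B6 bears three hydrogens, and H6 is the one that takes part. N3 also bears three hydrogens, and H3 is the one that takes part. The two hydrogens in play sit on neighbouring atoms, and the two atoms that receive them, C9 and O5, are neighbours as well. The cyclobutyl ring has four carbons, and it is drawn the same on both sides of the arrow. Across the step, two bonds break, B6-H6 and H3-N3. Two bonds form: H6-C9 joins the hydrogen from boron to the carbonyl carbon, and H3-O5 joins the hydrogen from nitrogen to the oxygen. C9-O5 drops to a single bond. What is new in `C[C@@H:9]([OH:5])C1CCC1` is the alcohol: C9 bears the former H6 and a hydroxyl group beside its methyl group and its ring, and it is drawn as a stereocentre of one hand. The boron partner leaves as `[BH2:6][NH2:3]`, with two hydrogens on B6, two on N3 and no formal charges.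

Geometries from B3LYP-D3(BJ)/def2-SVP; on them electronic energies in the gas phase, barriers from the complex of the two partners. The barriers here count from the complex to which the two molecules first bind: at B3LYP-D3(BJ)/def2-SVP it lies 13.0 kcal/mol below them, and from them the barrier would read -0.1 kcal/mol, a negative number. Keep basis-set superposition in mind: with a double-zeta basis, partners that sit close use each other's basis functions, so the complex and the saddle point both come out a few kcal/mol too low relative to the separated molecules. From B3LYP-D3(BJ)/def2-SVP to B3LYP-D3(BJ)/def2-TZVP this step's barrier goes from 12.9 kcal/mol to 14.9 kcal/mol: by +2.0 kcal/mol. In its class, 155 steps computed alike, the same change comes to +1.4 kcal/mol in the median and to between +0.7 kcal/mol and +1.9 kcal/mol in eight of ten: this step lies over the upper end of that span. A next step of this class computed alike: its barrier at B3LYP-D3(BJ)/def2-SVP plus the class's median, give or take 0.7 kcal/mol, is what to expect at B3LYP-D3(BJ)/def2-TZVP: it held in eight of ten or more of these steps. For this step the sum is 14.3 kcal/mol and the barrier at B3LYP-D3(BJ)/def2-TZVP 14.9 kcal/mol: 0.6 kcal/mol apart, within the allowance; the allowance is the longer of the span's two sides, so a step beyond the span's nearer end can still lie within the allowance; without the median added the miss is 2.0 kcal/mol; this step is itself among the 155 steps counted.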